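What could the forecaster see, and what not? It saw the two drawn structures, the list of bonds that change and the setting of the calculation. It saw no energy, no length and no bond order.

What do the structures say? The reactant is `C=[C:8](/[N:2]=[NH+:7]\[C-:5](C)C)[CH3:3]`, the product `C=[C:8]=[N:2][NH:7][C:5](C)(C)[CH3:3]`. In the reactant the methyl carbon C3 is bonded to C8, and C8 is bonded to N2. N2 is bonded to N7, which bears a hydrogen and a formal positive charge. N7 is bonded to C5, which bears two methyl groups and a formal negative charge. In the product no formal charges are drawn, and C3 sits on C5. Between the two pictures C5-C3 forms and C3-C8 breaks. The atoms C3, C8, N2, N7 and C5 make up a ring of five atoms at the transition state.

How high did the forecaster think the barrier would be? The forecaster reasoned that a methyl group migrates with difficulty, since the migrating carbon would have to keep two partial bonds at once. Against this the forecaster argued that the charge-separated reactant should be high in energy. It reasoned that collapse to a neutral product should release much energy. Weighing the two, the forecaster expected a moderate barrier.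

What look did it give the transition state? The forecaster reasoned that a strongly exothermic step from a reactive reactant should have a saddle point like the reactant, so it expected an early one. The breaking bond was expected to be stretched only somewhat, and the forming bond was expected to be the longer of the two. The forecaster thought that the two methyl groups on the anionic carbon and its soft character would push the forming distance outward.

Whose numbers come next?

The RGD1 data set gives the saddle point and the energies: electronic energies at B3LYP-D3/TZVP in the gas phase, each side as the set optimised it. Ours, on the set's geometries, are the bond orders (Wiberg, IAO basis) and the IAO charges, at B3LYP-D3(BJ)/def2-SVP. The set assigned the saddle point to this reaction with a trained classifier, and it reports no path followed from it at a DFT level.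

What does the saddle point look like? The calculation gives 2.14 Å for C5-C3 and 2.09 Å for C3-C8 at the transition state. The bond orders there are a bond order of 0.47 for C5-C3 and a bond order of 0.45 for C3-C8. On the share of each change: C5-C3 stands at 46% of its change in bond order, and C3-C8 stands at 56% of its change in bond order. The two flanking bonds show a bond order of 1.23 for C5-N7 and a bond order of 1.61 for N2-C8. The migrating carbon carries -0.48 e on C3.

How high is the climb? The calculation gives a barrier of 52.6 kcal/mol above the reactant. For the step as a whole it gives a reaction energy of -6.1 kcal/mol. The way back has a reverse barrier of 58.7 kcal/mol above the product.

What became of the forecast, item by item? On the forming bond: the blind forecast of 2.25 Å for C5-C3 at the transition state was 0.11 Å too long, which counts as a hit. On the breaking bond: the forecast of 2.05 Å for C3-C8 was 0.04 Å too short, which counts as a hit. On the place of the saddle point: the blind forecast that the transition state would be early does not hold: the saddle point is central. On the energy: the blind forecast of 24.0 kcal/mol for the barrier was 28.6 kcal/mol too low.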